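The forecaster had before it the drawn structures, the list of bonds that change, and the method to be used; it had no geometry of the saddle point and no energy. The reactant is `C/N=C(\N)C=O`, with labels `O=C/[C:7](=[N:6]/[CH3:9])[NH2:3]`. In it C7 bears a formyl group, an amino group at N3 and a double bond to N6, and N6 in turn bears the methyl carbon C9. On the product side stand `[H]/[N:3]=[C:7](\C=O)[N:6]=[CH2:9]` and `[H][H]`. Between the two drawings C9-H9 breaks and N3-H3 breaks, while H9-H3 forms. In the drawn skeleton C9-N6 rises to a double bond, N6-C7 drops to a single bond, and C7-N3 rises to a double bond. The reacting atoms N3, C7, N6, C9, H9 and H3 form a ring of six atoms at the transition state.

The forecaster reasoned that H3 on nitrogen is protic and that H9 could take on hydridic character. It thought that N6 would support a developing positive charge at C9. In the forecaster's view this pairing of polarities should help somewhat. The forecaster argued that the formyl group on C7 would make H3 more acidic, but that it would make the loss of hydride from C9 harder. Loss of the hydrogen molecule from a closed-shell organic molecule was nevertheless expected to be costly. The forecaster reasoned that two strong bonds to hydrogen would have to be stretched before the new bond between the hydrogens could give much back. It assumed that a pure functional with a small basis would come out below the usual range for eliminations through such a ring, and it guessed its barrier on that footing. For the geometry, the forecaster expected C9-H9 to be strongly stretched and N3-H3 to be stretched to a lesser degree. It judged that the transition state would be late, because it expected an energetically unfavourable step with both breaking bonds elongated and the two hydrogens close.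

Bond orders (Wiberg, IAO basis) and IAO charges are ours, at B3LYP-D3(BJ)/def2-SVP on the geometries of the data set of Grambow, Pattanaik and Green, as is any energy named at that level. The saddle point and the energies at B97-D3/def2-mSVP are that set's own: electronic energies in the gas phase, each side as the set optimised it, the molecules of a side together as one complex. The set checked that the motion of the imaginary mode fits the bonds that change, and it reports no path followed down from the saddle point.

The geometry comes first. The reactant has C9-H9 measuring 1.11 Å in the reactant, and the optimised saddle point has C9-H9 measuring 1.76 Å at the transition state. On this carbon-hydrogen distance, the forecast of 1.55 Å for C9-H9 was 0.21 Å too short. The bond from nitrogen to hydrogen is the next to ask about. The computed structures show N3-H3 measuring 1.01 Å in the reactant and N3-H3 measuring 1.50 Å at the transition state. The forecast of 1.35 Å for N3-H3 was 0.15 Å too short, which counts as a hit. Between the two hydrogens the calculation finds H9-H3 measuring 0.88 Å, to be set beside H9-H3 measuring 0.75 Å in the products' complex.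

The bond orders describe the same picture in another measure. For the two hydrogens and their former partners the analysis yields an H9-H3 bond order of 0.59 at the transition state, a C9-H9 bond order of 0.26 and an N3-H3 bond order of 0.31. The skeleton of the ring carries a C9-N6 bond order of 1.57, an N6-C7 bond order of 1.30 and a C7-N3 bond order of 1.57. Expressed as shares of each bond's change, C9-H9 has made 73% of its change in bond order, N3-H3 has made 66% of its change in bond order, and H9-H3 has made 59% of its change in bond order. As a single figure, the three forming and breaking bonds have made 66% of their change in bond order on average. Regarding the position of the saddle point between the two sides: the blind forecast that the transition state would be late holds: the transition state is late.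

The energies remain. For the step as a whole the data set has a reaction energy of 38.0 kcal/mol. For the back reaction it has a reverse barrier above the products' complex that comes to 16.5 kcal/mol. In the forward direction the saddle point stands at a barrier of 54.5 kcal/mol above the reactant. Against that value, the blind forecast of 78.0 kcal/mol for the barrier was 23.5 kcal/mol too high. A second calculation, at the more reliable ωB97M-V/def2-TZVP//B3LYP-D3(BJ)/def2-SVP, gives this step a forward barrier of 66.4 kcal/mol and a reaction energy of +43.9 kcal/mol.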